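Start with what sits on the reacting atoms, as drawn: `Clc1ccc[c:4]([S@@+:3]([CH2-:6])[CH2:1][CH3:2])c1>>Clc1ccc[c:4]([S:3][CH3:6])c1.[CH2:1]=[CH2:2]`. S3 carries a formal positive charge and is bonded to C6, a methylene carbon with a formal negative charge, to C1, the methylene carbon of an ethyl group with C2 as its methyl end, and to C4, a carbon of a chlorophenyl ring with the chlorine meta to it.

The step drawn here, read from left to right, is an alpha',beta elimination of a free sulfonium ylide over five centres, the ylide carbon taking the beta hydrogen, giving an alkene and a sulfide.

The left side is one molecule, `[CH2-:6][S@@+:3]([CH2:1][CH3:2])[c:4]1cccc(Cl)c1`, whose two formal charges cancel. The right side is two molecules. One is the sulfide `[CH3:6][S:3][c:4]1cccc(Cl)c1`, with no formal charge on S3 or C6, and with C6 now a methyl carbon. The other is ethene, `[CH2:1]=[CH2:2]`, built from C1 and C2. Two bonds break and one forms. H2 is one of the three hydrogens on C2, and C1 bears two hydrogens; neither carbon has a substituent beyond these. C6 bears two hydrogens on the left side, and H2 becomes its third. The bond C2-H2 breaks and the bond H2-C6 forms. C1-S3 breaks as well, and this detaches the two-carbon unit from sulfur. C2-C1 rises to a double bond.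

Throughout this class one molecule becomes two; a single level serves throughout, B3LYP-D3(BJ)/def2-SVP in the gas phase, for geometries and harmonic frequencies too; both reaction energies are differences between the separate, relaxed molecules of the two sides, product side less reactant side; free energies are for ideal gases at 298.15 K, each species at 1 atm; the entropy term of a correction is minus that temperature times the change of entropy, so a loss of entropy gives it a plus sign. In electronic energy the reaction energy is -29.9 kcal/mol, in free energy -42.1 kcal/mol: this step's correction comes to -12.2 kcal/mol. By itself the entropy term is -11.2 kcal/mol: each of the two products has translation and rotation of its own, where the one reactant had a single share; what is left of the correction, -1.0 kcal/mol, is zero-point energy and thermal enthalpy. For the 8,900 computed steps of whatever class in which one molecule becomes two, the largest with 27 non-hydrogen atoms, -15.2 kcal/mol is the median correction, and from -17.1 kcal/mol to -13.4 kcal/mol lie four in five; without a class to go by, the rule by the count of molecules gives the estimate: the electronic reaction energy less 15.2 kcal/mol, with a margin of 1.9 kcal/mol. The margin is too narrow for some kinds of splitting, though, which take off about 18 kcal/mol. -13.0 kcal/mol is the median correction of 62 counted steps of this one class; four in five of them lie from -13.9 kcal/mol to -12.0 kcal/mol; this step's own correction lies inside that range. The class's own rule puts the reaction energy in free energy of a further step of the class at its electronic reaction energy less 13.0 kcal/mol, margin 1.0 kcal/mol, that range's farthest reach from its median, which covers at least four in five of the counted steps; both margins are on the correction between the two kinds of energy, neither on the level's own error. For this step the count of molecules alone leads to -45.1 kcal/mol, the calculation to -42.1 kcal/mol: a gap of 3.0 kcal/mol, outside the count's margin of 1.9 kcal/mol. Worked with the class's median, -29.9 kcal/mol less 13.0 kcal/mol comes to -42.9 kcal/mol, which lies 0.8 kcal/mol from the computed -42.1 kcal/mol, inside the class's margin of 1.0 kcal/mol; here the class's rule comes nearer.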